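The forecaster thought at once of a cost to be paid. The reaction as drawn is `Fc1c(nc(c(c1O[c:5]1[cH:4][c:7]([O:1][CH2:6][CH:3]=[CH2:11])[cH:13][cH:12][cH:8]1)F)F)F>>Fc1c(nc(F)c(F)c1O[C:5]1[C@H:4]([CH2:11][CH:3]=[CH2:6])[C:7]([CH:13]=[CH:12][CH:8]=1)=[O:1])F`. In kind, the step is a Claisen rearrangement of an allyl aryl ether. What can be read off the drawing? In the reactant, O1 links the ring carbon C7 to the allyl group through C6, and the double bond of that group lies between C3 and C11. C4 is the ring carbon between C7 and C5, and C5 carries the oxygen of the tetrafluoropyridyl ether. In the product, C4 carries a hydrogen and the allyl group through C11, C7 is a carbonyl carbon with O1, and the double bond of the allyl group lies between C3 and C6. C11-C4 forms and C6-O1 breaks.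

What was that cost? The forecaster reasoned that the product ring would give up the aromatic ring of the reactant. It expected the barrier to carry that price. And what of the substituent beside C4? The forecaster judged that the electron-poor tetrafluoropyridyloxy group would stabilise the developing dienone slightly. It reasoned from the parent allyl phenyl ether and expected a barrier slightly under that one. How stretched should the two partial bonds be? The forecaster pictured a transition state with both of them long. It expected C11-C4 to be the longer of the two because bond breaking should outrun bond formation and attack on an aromatic carbon should be reluctant.

What has to be known now is the height of the climb. Coordinates and energies stem from OrbMol v2 (a neural network potential). Barriers start from the minimum on the reactant side, as gas-phase electronic energy. The computation yields a 37.8 kcal/mol barrier. The blind forecast of 36.5 kcal/mol for the barrier lies 1.3 kcal/mol under the calculated value. What of the balance between the two sides? The computed step arrives at a reaction energy that comes to 8.4 kcal/mol from start to end of the path. The path began from a single starting conformer.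

How far have the bonds changed at the saddle point? GFN2-xTB supplied the Wiberg bond orders. Around the oxygen and the allyl group, the optimised structure has a bond order of 1.43 for O1-C7 at the transition state, a bond order of 1.48 for C3-C6 and a bond order of 1.45 for C11-C3. Around C4 the ring has a bond order of 1.20 for C7-C4 and a bond order of 1.22 for C5-C4. Elsewhere in the ring stand a bond order of 1.61 for C13-C12 and a bond order of 1.53 for C8-C5. That leaves the two bonds named in the drawing: the breaking one has a bond order of 0.33 for C6-O1, and the forming one has a bond order of 0.36 for C11-C4.

What do the distances say? For the breaking bond the calculation gives C6-O1 measuring 1.42 Å at the start of the path and a C6-O1 distance of 2.06 Å in the transition structure. The guess of 2.15 Å for C6-O1 is 0.09 Å longer than the calculated value. The forming bond shows C11-C4 at 1.56 Å at the product end and a C11-C4 distance of 2.15 Å at the transition state. The forecast of 2.32 Å for C11-C4 is 0.17 Å longer than the calculated value. The potential was fitted to ωB97M-V in def2-TZVPD. A shift fitted to DFT on like steps lowered the energy of the saddle point by three tenths of a kcal/mol.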